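Let us begin with what the forecaster had in front of it: the structures, the bonds that change, the level and the medium, and the question asked. It had no number of the calculation. Here is the step on the board: `C1COC([c:1]2[cH:7][cH:11][cH:10][c:9]([O:2][CH2:3][CH:13]=[CH2:6])[cH:12]2)O1>>C1COC([C:1]2=[CH:7][CH:11]=[CH:10][C:9](=[O:2])[C@@H:12]2[CH2:6][CH:13]=[CH2:3])O1`. The step drawn here, read from left to right, is a Claisen-type [3,3]-sigmatropic rearrangement of an allyl vinyl or allyl aryl ether, sulfide or amine.

Let us read the left side. A benzene ring carries the ether oxygen O2 on C9 and a dioxolane acetal on C1, and C12 is the ring carbon between those two. From O2 runs an allyl chain, C3, then C13, then the end carbon C6, with the double bond between C13 and C6. On the right side the ring is a cyclohexadienone, and C12 carries the allyl chain. So O2-C3 breaks and C12-C6 forms. C9-O2 rises to a double bond, C3-C13 rises to a double bond, and C13-C6 drops to a single bond. Inside the ring, C7-C1 and C10-C11 rise to double bonds, while C1-C12, C12-C9, C9-C10 and C11-C7 drop to single bonds.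

What should such a step cost? The forecaster reasoned that the ring must give up its benzene character for a while, and that this cost would weigh on the barrier. It expected the acetal on C1 to take some electron density from C12. It thought this group should raise the barrier a little. The forecaster argued that no donor group would help at C3, and that the plain allyl end would bring no special acceleration.

The forecaster pictured O2-C3 stretched well beyond a single bond at the saddle point, and C12-C6 still long. It reasoned that the product would be less stable than the reactant, and that this should shift the transition state somewhat toward the product. The forecaster concluded that the geometry would still be intermediate, and that the transition state would be central.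

Now we turn to the calculation. It locates a saddle point with a single imaginary frequency of 373i cm-1, and the ring of reacting atoms there has the chair shape: the six atoms lie roughly as in the chair form of cyclohexane, not as in its boat form. On the breaking side we start from O2-C3 measuring 1.43 Å at the reactant end of the path and arrive at O2-C3 measuring 2.13 Å at the transition state. The forecast of 2.00 Å for O2-C3 proved 0.13 Å too short, which counts as a hit. For the forming bond we have C12-C6 measuring 1.57 Å at the product end of the path, set against C12-C6 measuring 2.21 Å at the transition state. The forecast of 2.20 Å for C12-C6 proved 0.01 Å too short, which counts as a hit.

We need a second measure beside the lengths: the charges are IAO charges and the bond orders are of Wiberg's kind, in the IAO basis, at B3LYP-D3(BJ)/def2-SVP. The saddle point carries a bond order of 0.37 for C12-C6 at the transition state and a bond order of 0.29 for O2-C3. C12-C6 has made 39% of its change in bond order, and O2-C3 has made 69% of its change in bond order. On average the two forming and breaking bonds stand at 54% of their change in bond order. The blind forecast that the transition state would be central holds: the transition state is central. At the transition state, C12-C6 is less advanced than O2-C3, and along the path C12-C6 lags behind O2-C3. The path runs in one stage, with a synchronicity of 0.73 at the transition state. Of the stretching of the two forming and breaking bonds in the imaginary mode, C12-C6 makes up 49%, and of the stretching of the two forming and breaking bonds in the imaginary mode, O2-C3 makes up 51%.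

Let us read the neighbouring bonds too. The new carbonyl shows a bond order of 1.44 for C9-O2 at the transition state. The allyl chain shows a bond order of 1.52 for C3-C13 and a bond order of 1.43 for C13-C6. Around the ring we write down a bond order of 1.18 for C12-C9, a bond order of 1.24 for C1-C12 and a bond order of 1.18 for C9-C10. The remaining ring bonds show a bond order of 1.60 for C10-C11, a bond order of 1.28 for C11-C7 and a bond order of 1.55 for C7-C1. On the oxygen we set O2 with a charge of -0.37 e at the reactant end of the path beside O2 with a charge of -0.45 e at the transition state. On the allyl carbon bound to it we set C3 with a charge of -0.03 e at the reactant end of the path beside C3 with a charge of -0.15 e at the transition state.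

That leaves the energies. Unless something else is named, an energy here is an electronic energy at ωB97M-V/def2-TZVP on geometries from B3LYP-D3(BJ)/def2-SVP in the gas phase and a barrier is counted from the reactant at its lowest located minimum. For the two ends of the step the calculation has a reaction energy of 8.3 kcal/mol in electronic energy between the reactant and the product, each at its lowest located minimum at ωB97M-V/def2-TZVP//B3LYP-D3(BJ)/def2-SVP in the gas phase. The climb to the saddle point is a barrier that comes to 39.6 kcal/mol in electronic energy above the reactant at its lowest located minimum at ωB97M-V/def2-TZVP//B3LYP-D3(BJ)/def2-SVP in the gas phase. The blind forecast of 33.0 kcal/mol for the barrier in electronic energy above the reactant at its lowest located minimum at ωB97M-V/def2-TZVP//B3LYP-D3(BJ)/def2-SVP in the gas phase proved 6.6 kcal/mol too low.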